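Let us put the two partners on the board and read them slowly. The reaction as drawn is `C1CC1[N+:5](=[CH2:3])[O-:8].C/[CH:7]=[CH:9]/C(F)(F)F>>C[C@@H:7]1[CH2:3][N:5](C2CC2)[O:8][C@H:9]1C(F)(F)F`. The left-hand partner is `[CH2:3]=[N+:5]([O-:8])C1CC1`. N5 carries the cyclopropyl ring and a formal positive charge, O8 is bonded to N5 and bears a formal negative charge, and C3 is a methylene end, joined to N5 by a double bond. The right-hand partner is `C/[CH:7]=[CH:9]/C(F)(F)F`. Its double bond is C7-C9; C7 carries a methyl group and a hydrogen, and C9 carries a trifluoromethyl group and a hydrogen. The step drawn here, read from left to right, is a 1,3-dipolar cycloaddition of a nitrone to an alkene.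

Now we trace the drawing through to `C[C@@H:7]1[CH2:3][N:5](C2CC2)[O:8][C@H:9]1C(F)(F)F`. C3 is bonded to C7 there, and O8 to C9, so two bonds form, C3-C7 and O8-C9. C3-N5 drops to a single bond, and C7-C9 drops to a single bond. N5 keeps the cyclopropyl ring, C7 keeps its methyl group, and C9 keeps its trifluoromethyl group. The product has a ring of five atoms: C3, N5, O8, C9 and C7 in turn.

Two conventions go in the corner of the board. Unless something else is named, an energy here is an electronic energy at B3LYP-D3(BJ)/def2-SVP in the gas phase and a barrier is counted from the complex of the two partners. The bond orders are of Wiberg's kind, in the IAO basis and the charges are IAO charges.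

Now we take the open questions one at a time, walking the path from the reactant end. Where does the transition state lie? The transition state comes at 48% of the stretch of the path in which the bonds change. And how does that spot read by the bond orders? Early or late is judged here by the bond orders: on average the two forming bonds have come 41% of their way at the transition state (early under 40%, late over 60%), which makes it central; the place on the way, in per cent of the stretch, is a second measure.

How long are C3-C7 and O8-C9 right around that spot, and what is the energy there? 49% into the stretch of the path in which the bonds change, the electronic energy at B3LYP-D3(BJ)/def2-SVP in the gas phase stands at 13.4 kcal/mol above the complex of the two partners; C3-C7 is 2.04 Å long (bond order 0.48), O8-C9 is 2.13 Å long (0.35). How high is the barrier that the two partners have to cross? The climb comes out as a barrier that comes to 13.4 kcal/mol above the complex of the two partners, in electronic energy at B3LYP-D3(BJ)/def2-SVP in the gas phase. Beside it stands a barrier that comes to 16.8 kcal/mol above the complex of the two partners, in electronic energy at ωB97M-V/def2-TZVP//B3LYP-D3(BJ)/def2-SVP in the gas phase. Along the path the bonds change in one stage.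

And how do C3-C7 and O8-C9 stand toward the close of the stretch in which they change? 96% into the stretch of the path in which the bonds change, the electronic energy at B3LYP-D3(BJ)/def2-SVP in the gas phase stands at 10.8 kcal/mol below the complex of the two partners; C3-C7 is 1.58 Å long (bond order 0.94), O8-C9 is 1.62 Å long (0.84). From the point at 96% of that stretch the energy has 9.6 kcal/mol yet to fall to the minimum at the product end of the path. The calculation gives a -20.4 kcal/mol reaction energy between the minima at the two ends of the path, in electronic energy at B3LYP-D3(BJ)/def2-SVP in the gas phase.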